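The bonds to be made in `CCC(=O)[N-:3][N+:4](C)=[CH2:7].CS[C:9]#[CH:2]>>CCC(=O)[N:3]1[N:4](C)[CH2:7][C:9](SC)=[CH:2]1` are C7-C9 and N3-C2. As drawn, from left to right, this step is a 1,3-dipolar cycloaddition of an azomethine imine to an alkyne. The left-hand partner `[CH2:7]=[N+:4](C)[N-:3]C(=O)CC` carries a formal negative charge on N3, which bears the propanoyl group, and a formal positive charge on N4, which bears a methyl group and a double bond to the methylene carbon C7. The right-hand partner `[CH:2]#[C:9]SC` has a carbon-carbon triple bond at the end of its chain: C2 carries a hydrogen, and C9 carries the methylthio group. Each new bond joins an end of one partner to an end of the other. N3 and C7 are the two ends of the chain of three atoms N3, N4 and C7, and C9 and C2 are the two carbons of the triple bond.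

Nothing has to be broken outright. As drawn, C7-N4 drops to a single bond and C9-C2 drops to a double bond. N3 holds two bonds in the left-hand partner, one to the carbonyl carbon and one to N4, and receives a third, to C2. C7 keeps its two hydrogens and receives C9. The propanoyl group stays on N3, the methylthio group stays on C9, and C2 keeps its hydrogen. The drawn product `CCC(=O)[N:3]1[CH:2]=[C:9](SC)[CH2:7][N:4]1C` has lost both formal charges and contains a five-membered ring. That ring runs through N3, N4, C7, C9 and C2 and back to N3.

Energies and distances along the way lie beyond the drawing. The setting, unless another is named: electronic energy, B3LYP-D3(BJ)/def2-SVP, the gas phase, with a barrier measured from the complex of the two partners. By bond order is meant the Wiberg bond order in the IAO basis. The pairs of atoms to look at are C7 with C9 and N3 with C2: once 24% of the stretch of the path in which the bonds change lies behind, the electronic energy at B3LYP-D3(BJ)/def2-SVP in the gas phase has come to 6.5 kcal/mol above the complex of the two partners; C7-C9 measures 2.55 Å (bond order 0.13), N3-C2 measures 2.37 Å (0.16).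

Where does the transition state lie? The transition state lies at 38% of the stretch of the path in which the bonds change. How high does it stand? The climb comes out as a barrier of 7.6 kcal/mol at B3LYP-D3(BJ)/def2-SVP in the gas phase, in electronic energy, above the complex of the two partners. Beside it stands a barrier of 10.5 kcal/mol at ωB97M-V/def2-TZVP//B3LYP-D3(BJ)/def2-SVP in the gas phase, in electronic energy, above the complex of the two partners. How far have the two forming bonds come at that saddle point? At the transition state the two forming bonds stand, on average, at 24% of their change in bond order; under 40% counts as early and over 60% as late, so it is early; the per cent of the stretch measures something else, the place on the way. Along the path the bonds change in one stage.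

Then C7-C9 and N3-C2 are again the bonds to look at: once 98% of the stretch of the path in which the bonds change lies behind, the electronic energy at B3LYP-D3(BJ)/def2-SVP in the gas phase has come to 40.7 kcal/mol below the complex of the two partners; C7-C9 measures 1.55 Å (bond order 0.96), N3-C2 measures 1.53 Å (0.98). At 98% of that stretch the path is not yet at its end: the energy there lies 20.6 kcal/mol above the minimum at the product end of the path. The calculation gives a -61.3 kcal/mol reaction energy at B3LYP-D3(BJ)/def2-SVP in the gas phase, in electronic energy, between the minima at the two ends of the path.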